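What does this step do, and how much does its barrier depend on the calculation behind it?

Let us begin with the groups on and next to the reacting atoms, in the reaction as drawn: `C[N+:4]([C-:5](c1cc(F)cc(F)c1)[CH:2]=[CH2:8])=[CH2:1]>>C[N:4]1[C:5](c2cc(F)cc(F)c2)=[CH:2][CH2:8][CH2:1]1`. The step drawn here, read from left to right, is a 1,5-electrocyclisation of a C-vinyl azomethine ylide.

Take the reactant atom by atom. N4 carries a methyl group, a single bond to C5 and a double bond to C1, and it bears the formal positive charge. C1 is a methylene end, with two hydrogens and no other group. C5 bears the formal negative charge and has three neighbours: N4, C2 and an aryl ring. That aryl ring is a phenyl ring with a fluorine atom at each of the two positions meta to C5, and neither fluorine stands on a reacting atom. C2 carries one hydrogen and a double bond to C8, and C8 is a second methylene end. The atoms C1, N4, C5, C2 and C8 thus make an open chain with a methylene at each end.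

Now the bonds. C2-C8 drops to a single bond. N4-C1 drops to a single bond. C5-C2 rises to a double bond. C1-C8 forms, and this new bond closes a five-membered ring. In that ring N4 bears the methyl group and no formal charge, and C5 bears the aryl ring and no formal charge. No atom is lost, and no hydrogen changes its place.

Both barriers are electronic energies in the gas phase, counted from the reactant at its lowest located minimum, on geometries from B3LYP-D3(BJ)/def2-SVP. From B3LYP-D3(BJ)/def2-SVP to ωB97M-V/def2-TZVP this step's barrier goes from 10.7 kcal/mol to 9.1 kcal/mol: by -1.6 kcal/mol. The class's own record, 93 steps computed alike: a median move of -1.6 kcal/mol, eight of ten from -1.9 kcal/mol to -0.6 kcal/mol: this step lies inside that span. Add the class's median to a barrier at B3LYP-D3(BJ)/def2-SVP: in eight of ten or more of these steps the sum lay within 1.0 kcal/mol of the barrier at ωB97M-V/def2-TZVP; on a next step of the class allow for as much. For this step the sum is 9.1 kcal/mol and the barrier at ωB97M-V/def2-TZVP 9.1 kcal/mol: 0.0 kcal/mol apart, within the allowance; with nothing added the two barriers lie 1.6 kcal/mol apart; this step is itself among the 93 steps counted.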